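Read the groups off the drawing: `CC(C)(C)[N+:8](=[CH2:7])[O-:1].C[C:9]#[C:2]CO>>CC(C)(C)[N:8]1[CH2:7][C:9](C)=[C:2](CO)[O:1]1`. C7 is a bare methylene end, double-bonded to N8, and N8 also carries a tert-butyl group and O1. N8 bears the formal positive charge and O1 the negative one. On the other molecule a triple bond joins C9, which carries a methyl group, to C2, which carries a hydroxymethyl group.

The step drawn here, read from left to right, is a 1,3-dipolar cycloaddition of a nitrone to an alkyne. Partner A is `[CH2:7]=[N+:8]([O-:1])C(C)(C)C`, which bears O1, C7 and N8, and partner B is `C[C:9]#[C:2]CO`, which bears C2 and C9. Two bonds form, C7-C9 and O1-C2, and they close a ring of five atoms. C7-N8 drops to a single bond. C9-C2 drops to a double bond, and that double bond stays in the ring.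

What could a chemist guess from this drawing alone? The forecaster reasoned that neither the methyl group nor the hydroxymethyl group would activate the alkyne much. It reasoned that the straight alkyne would have to bend and that the barrier should carry that cost. The forecaster mistook C7 for the most nucleophilic site of partner A; in a nitrone that site is the oxygen. It expected C7-C9 to be the shorter of the two forming bonds and further along at the transition state, with O1-C2 longer and lagging.

Now to the saddle point itself. The optimised structure has C7-C9 at 2.06 Å and O1-C2 at 2.22 Å at the transition state. The forecast of 2.15 Å for C7-C9 was 0.09 Å too long, which counts as a hit. For the carbon-oxygen contact, the forecast of 2.35 Å for O1-C2 was 0.13 Å too long, which counts as a hit. The product ring then has C7-C9 measuring 1.51 Å at the product end of the path and O1-C2 measuring 1.37 Å.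

How far has each bond come at the saddle point? Bond orders are Wiberg bond orders in the IAO basis and charges are IAO charges, at B3LYP-D3(BJ)/def2-SVP. The new bonds stand with C7-C9 with a bond order of 0.41 at the transition state and O1-C2 with a bond order of 0.28. The bonds already present in the partners show C7-N8 with a bond order of 1.37, C9-C2 with a bond order of 2.38 and N8-O1 with a bond order of 1.20. On average the two forming bonds stand at 34% of their change in bond order, and the transition state is early. Along the path the bonds change in one stage. On the relative progress of the two new bonds, the blind forecast that C7-C9 would be further along than O1-C2 at the transition state has the numbers leaning in its favour: they put C7-C9 ahead, though not by enough on every measure for a firm call.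

Does charge pass between the partners at this point? The two carry a net charge of 0.01 e on partner A at the transition state and a net charge of -0.01 e on partner B at the transition state. Which orbital pair is the closer match? The gap from the HOMO of partner B to the LUMO of partner A at B3LYP-D3(BJ)/def2-SVP, 6.4 eV, is smaller than the gap from the HOMO of partner A to the LUMO of partner B at B3LYP-D3(BJ)/def2-SVP, 6.7 eV.

Now the energy, which is what a chemist planning this step wants to see. The setting, unless another is named: free energy (harmonic, 1 M), ωB97M-V/def2-TZVP//B3LYP-D3(BJ)/def2-SVP, the gas phase, with a barrier measured from the complex of the two partners. The calculation finds a 24.2 kcal/mol barrier at ωB97M-V/def2-TZVP//B3LYP-D3(BJ)/def2-SVP in the gas phase, in free energy (harmonic, 1 M), above the complex of the two partners. The blind forecast of 24.0 kcal/mol for the barrier in free energy (harmonic, 1 M) above the complex of the two partners at ωB97M-V/def2-TZVP//B3LYP-D3(BJ)/def2-SVP in the gas phase was 0.2 kcal/mol too low, which counts as a hit.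

What does it cost to bend each partner into shape? The electronic distortion energy of partner A at B3LYP-D3(BJ)/def2-SVP in the gas phase, 14.9 kcal/mol, is larger than that of partner B, 13.0 kcal/mol. Against that cost stands an electronic interaction energy of -25.2 kcal/mol between the two distorted partners at the transition state at B3LYP-D3(BJ)/def2-SVP in the gas phase. And where does the step end? The path closes with a reaction energy of -34.4 kcal/mol at ωB97M-V/def2-TZVP//B3LYP-D3(BJ)/def2-SVP in the gas phase, in free energy (harmonic, 1 M), between the minima at the two ends of the path.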